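At the reactant end of the path no bond has started to change, and there are two separate molecules to look at: the azide `N#CC[N:5]=[N+:4]=[N-:2]` and the alkene `O=C[CH:3]=[CH2:9]`. The whole step, with its labels on the reacting atoms, is `N#CC[N:5]=[N+:4]=[N-:2].O=C[CH:3]=[CH2:9]>>N#CC[N:5]1[N:4]=[N:2][C@@H:3](C=O)[CH2:9]1`. The step drawn here, read from left to right, is a 1,3-dipolar cycloaddition of an azide to an alkene.

I read a scheme like this by walking along the atoms, so start with the azide. Its chain of three nitrogens runs N5, N4, N2. N5 carries the only substituent, a methylene carbon that bears a cyano group, which puts the cyano group one carbon away from the reacting nitrogen. N4, in the middle, carries the formal plus charge and has no substituent. N2, at the end of the chain, carries the formal minus charge and has no substituent either. N5-N4 and N4-N2 are both drawn as double bonds.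

Now the alkene partner, a chain of three carbons with an aldehyde at one end. C9 is the methylene end of the double bond, with two hydrogens and no other group. C3 carries one hydrogen and the aldehyde group, whose carbon sits directly on C3.

The labels in the product say who meets whom. Two new bonds form: N5-C9, joining the substituted nitrogen to the methylene end, and N2-C3, joining the end nitrogen to the carbon with the aldehyde group. N5-N4 drops to a single bond, and C9-C3 drops to a single bond. N4-N2 is drawn double on both sides of the arrow. Every atom of both reactants ends up in the one product, and nothing leaves.

The product closes the ring N5, N4, N2, C3, C9, and both formal charges are gone from the drawing. The cyanomethyl side chain remains on N5 and the aldehyde group remains on C3. C3 now holds four different groups and is drawn with a defined configuration, while C9 is a ring methylene between C3 and N5. The calculation describes the saddle point between these ends as having the aldehyde's carbonyl group s-cis to the reacting C9-C3 double bond, with the reacting atoms in a ring of five atoms.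

A bond's progress is the share made of its change in Wiberg bond order from end to end of the path; the energies, electronic, in the gas phase, at B3LYP-D3(BJ)/def2-SVP, count from the complex of the two partners. 16.9 kcal/mol up to the saddle point, -17.6 kcal/mol from end to end of the path. At the saddle point N5-C9 measures 2.01 Å (bond order 0.41) and N2-C3 measures 2.30 Å (bond order 0.28). There the two forming bonds have come 36% of their way on the mean; in its class, 434 steps computed alike, the median is 35% and eight of ten lie between 26% and 39%: this step lies inside that span. Cut in two at their median reaction energy, -21.0 kcal/mol, these steps part so: the more downhill half has its saddle points at a median of 34%, the other half at 37%: in this class the bonds have come less far at the saddle points of the more downhill steps; this step is of the less downhill half. Beside two other classes computed alike, from the most downhill on, each with its median reaction energy and the median of how far the bonds have come at its saddle points: 274 steps of the kind a retro-Diels-Alder loss of dinitrogen from a 3,6-dihydropyridazine to a diene: -31.5 kcal/mol, 38%; this step's own class, 434 steps: -21.0 kcal/mol, 35%; 284 steps of the kind a four-electron ring opening of a 1-azetine: -6.2 kcal/mol, 46%. Within 9 points of the median of this step's class: there lie eight of ten or more of its steps, and so much a next step of the class has to allow for; less far the more downhill that next step is.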